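How do I think through this step, `[C@@H]12CC[C@]([C@H]2COC([C@@H]1C)=O)([OH:6])C.N1(CCCC1)c1cc[n+:5]([C:1](C(C)C)=O)cc1.[O-:3]C(=O)C>>C1C[C@@](C)([O:6][C:1](C(C)C)=O)[C@H]2COC(=O)[C@H](C)[C@H]21.O=C(C)[OH:3].c1cc(N2CCCC2)cc[n:5]1`, when all I have are the drawn structures?

Begin with the neighbours of each reacting atom. O6 is the hydroxyl oxygen of the substrate, and H6 is its hydrogen. The carbon bearing O6 also carries a methyl group and two ring carbons, so this is a tertiary alcohol. The substrate has a five-membered ring fused to a six-membered ring, and the six-membered ring contains an ester group. In the isobutyryl pyrrolidinopyridinium, C1 is a carbonyl carbon bonded to an isopropyl group and to N5. N5 bears the formal positive charge, and a pyrrolidine ring is attached at the ring carbon opposite N5. O3 is an oxygen of the acetate and bears the formal negative charge.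

Now compare the two sides. O6-C1 forms and H6-O3 forms, while C1-N5 breaks and O6-H6 breaks. In the products O6 carries the isobutyryl group, O3 carries the former H6, and N5 is a neutral ring nitrogen. The drawing shows an acyl transfer from an acyl pyridinium ion to an alcohol, with a carboxylate taking the proton.

That leaves some open questions, and we can take them one at a time. Where does C1 stand between N5 and O6 at the saddle, and where does H6 stand between O6 and O3? How far has each bond changed there? How high is the barrier, and where does the step finish?

Take the lengths first. The bonds that must break have C1-N5 measuring 1.48 Å at the start of the path and an O6-H6 distance of 1.01 Å at the path's start. Set beside those, the calculation has lengths of 1.90 Å for O6-C1 and 1.17 Å for H6-O3 and 1.55 Å for C1-N5 and 1.25 Å for O6-H6 at the saddle point. The new bonds come to an O6-C1 distance of 1.34 Å at the path's product end and an H6-O3 distance of 1.01 Å at the product end.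

Lengths alone leave the second question open, and it needs a measure of its own. Here, Wiberg bond orders were computed with GFN2-xTB. The computed values for the new bonds are a bond order of 0.37 for O6-C1 in the transition structure and a bond order of 0.47 for H6-O3. The other two bonds have a bond order of 0.79 for C1-N5 and a bond order of 0.36 for O6-H6.

That brings us to the height of the barrier. The origin of energies and structures is a neural network potential named OrbMol v2. The potential approximates ωB97M-V/def2-TZVPD. A small network trained on similar steps at the potential's target DFT level corrected each electronic energy. For the energies, values are gas-phase electronic energy, measured from the minimum on the reactant side; in that minimum the molecules form a single complex. The calculation places a 9.9 kcal/mol barrier on this step. And where does the step finish? It has a reaction energy that comes to -22.4 kcal/mol from the first minimum to the last, with the products together as one complex. The start is one located arrangement of the partners, in one conformer, which need not be the lowest. Zero-point energy is missing from the electronic energies, and a hydrogen moves in this step. A hydrogen bond that is not drawn joins the former H6 to N5 at the end. At the end of this path the pyridine has left the carbon; a shallow tetrahedral adduct on the way is not ruled out at the reference level.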